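`O=c1o[cH:2][cH:1][cH:5][c:4]1C(F)(F)F.c1coc([C:6]#[CH:8])c1>>O=C1O[C@H:2]2[CH:1]=[CH:5][C@:4]1(C(F)(F)F)[C:6](c1ccco1)=[CH:8]2`

`O=c1o[cH:2][cH:1][cH:5][c:4]1C(F)(F)F.[CH:6]#[CH:8]>>O=C1O[C@H:2]2[CH:1]=[CH:5][C@:4]1(C(F)(F)F)[CH:6]=[CH:8]2`

The two reactions drawn here belong to one class: read from left to right, each is a Diels-Alder reaction of a 2-pyrone with an alkyne.

One change separates the two drawings: in the 2-furyl member, C6 of the alkyne carries a 2-furyl group, a five-membered furan ring joined through the carbon next to its oxygen; in the hydrogen member, C6 carries a hydrogen atom. The pyrone is the same molecule in both. It is a six-membered ring of five carbons and one oxygen, with a carbonyl carbon next to the ring oxygen. Walking round from the ring oxygen, away from the carbonyl, you meet C2, C1, C5 and C4, and C4 closes the ring back to the carbonyl carbon. C4 carries a trifluoromethyl group, and C2, C1 and C5 each carry a hydrogen. C8, the other alkyne carbon, carries a hydrogen in both members.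

Two bonds form, C4-C6 and C2-C8, and no bond breaks as drawn. Within the pyrone, C4-C5 drops to a single bond, C1-C2 drops to a single bond, and C5-C1 rises to a double bond. C6-C8, a triple bond in the alkyne, is a double bond in the product. The changed group therefore stands directly on a reacting atom: C6 is one end of the new bond C4-C6. Each product is a bicycle with C2 and C4 as bridgeheads, linked by three two-atom bridges: C1 and C5, C6 and C8, and the ring oxygen with the carbonyl carbon.

Each structure is the one optimised at B3LYP-D3(BJ)/def2-SVP, whatever the level of its energy; no lower barrier is named where the two lie within 1.0 kcal/mol; either member's barrier starts from the separated molecules; all barriers here are electronic energies in the gas phase.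

For the 2-furyl member the barrier at B3LYP/def2-SVP is 22.2 kcal/mol, for the hydrogen member it is 25.2 kcal/mol: the two lie 3.0 kcal/mol apart, and the 2-furyl member has the lower barrier.

At B3LYP-D3(BJ)/def2-SVP one finds a barrier of 12.9 kcal/mol for the 2-furyl member and of 17.9 kcal/mol for the hydrogen member; the gap is 5.0 kcal/mol, and the lower barrier is the 2-furyl member's.

With the change of level the 2-furyl member's barrier moves by -9.3 kcal/mol and the hydrogen member's by -7.3 kcal/mol; the gap, the hydrogen member's barrier less the 2-furyl member's, goes from +3.0 kcal/mol to +5.0 kcal/mol: a move of 2.0 kcal/mol.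

For the 533 pairs counted in this class, which 315 reactions make up, a barrier's move has a median size of 9.3 kcal/mol, a gap's move one of 0.9 kcal/mol, and eight of ten gaps move by no more than 2.0 kcal/mol; counted over the 329 pairs whose gap is called at B3LYP/def2-SVP: the same order at B3LYP-D3(BJ)/def2-SVP in 238, the other order in 6, too close to call in 85; the count holds this pair too.

With a further pair of the class in view, the gap at B3LYP-D3(BJ)/def2-SVP is usually found within 2.0 kcal/mol of the gap at B3LYP/def2-SVP; against a gap's 0.9 kcal/mol, a barrier's own median move is 9.3 kcal/mol: twice as much or more; these numbers leave aside how near either level comes to the truth.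

This pair's own move of the gap, 2.0 kcal/mol, lies within the 2.0 kcal/mol of eight in ten; the pair's order holds: the 2-furyl member has the lower barrier at B3LYP/def2-SVP and at B3LYP-D3(BJ)/def2-SVP.

How often such an estimate holds was counted on some computed cases of the class; for further cases it may hold less often.

On the same geometries the more reliable ωB97M-V/def2-TZVP gives barriers of 22.8 kcal/mol for the 2-furyl member and 22.2 kcal/mol for the hydrogen member. By those values the two barriers are too close to rank.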